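Question: for the addition of the silyl azide `C[Si](C)(C)N=[N+]=[N-]` to the enamine `C=CN(C)C`, how does the computed barrier of one and the same saddle point depend on the level at which its energy is evaluated?

Answer. Begin with the structures as drawn. In the azide, written with labels as `C[Si](C)(C)[N:7]=[N+:9]=[N-:5]`, the trimethylsilyl group sits on N7. N9 is the middle nitrogen and carries the formal positive charge, and N5 is the free end with the formal negative charge. In the alkene, `CN(C)[CH:1]=[CH2:3]`, the dimethylamino group sits on C1, while C3 is an unsubstituted methylene end. The product `CN(C)[C@H:1]1[N:7]([Si](C)(C)C)[N:9]=[N:5][CH2:3]1` has N7 joined to C1 and N5 joined to C3. Two new bonds are therefore needed: N7-C1 forms and N5-C3 forms. The silyl-bearing nitrogen thus ends up next to the carbon that bears the amino group. The bond C1-C3 drops to a single bond, and so does N7-N9, and the formal charges on N9 and N5 are gone in the product. The product contains a ring of five atoms as drawn. At the saddle point the reacting atoms N7, N9, N5, C3 and C1 likewise form a ring of five atoms.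

The saddle point and the minima on both sides were optimised once, and each further level is a single point on those structures. For what follows, the level is B3LYP-D3(BJ)/def2-SVP in the gas phase and the energies are given in electronic energy, unless something else is named; a barrier is counted from the separated molecules.

What does each change of level do to the barrier? How many kilocalories lie between one choice and another? Take the levels one by one. With the basis set kept, in electronic energy in the gas phase, the change from B3LYP-D3(BJ)/def2-SVP to PBE0-D3(BJ)/def2-SVP//B3LYP-D3(BJ)/def2-SVP moves the barrier, counted from the separated molecules, by 0.3 kcal/mol, which counts as about the same. For the next level in line, in electronic energy in the gas phase, the change from B3LYP-D3(BJ)/def2-SVP to PBE0-D3(BJ)/def2-TZVP//B3LYP-D3(BJ)/def2-SVP raises the barrier, counted from the separated molecules, by 3.0 kcal/mol. For the remaining level, in electronic energy in the gas phase, the change from B3LYP-D3(BJ)/def2-SVP to ωB97X-D/def2-SVP//B3LYP-D3(BJ)/def2-SVP raises the barrier, counted from the separated molecules, by 4.0 kcal/mol.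

Now the barriers themselves, in the same order of levels: with the saddle point and the minima on both sides kept as optimised at B3LYP-D3(BJ)/def2-SVP, the barrier in electronic energy above the separated molecules in the gas phase comes to 14.9 kcal/mol at B3LYP-D3(BJ)/def2-SVP, 15.2 kcal/mol at PBE0-D3(BJ)/def2-SVP, 17.9 kcal/mol at PBE0-D3(BJ)/def2-TZVP and 18.9 kcal/mol at ωB97X-D/def2-SVP.

What of the energy balance of the whole step? At the geometry's own level the calculation gives a reaction energy of -19.8 kcal/mol in electronic energy between the separate, relaxed molecules of the two sides at B3LYP-D3(BJ)/def2-SVP in the gas phase. The second level yields a reaction energy of -26.6 kcal/mol in electronic energy between the separate, relaxed molecules of the two sides at PBE0-D3(BJ)/def2-SVP//B3LYP-D3(BJ)/def2-SVP in the gas phase. The third level has a reaction energy of -21.4 kcal/mol in electronic energy between the separate, relaxed molecules of the two sides at PBE0-D3(BJ)/def2-TZVP//B3LYP-D3(BJ)/def2-SVP in the gas phase. The fourth level comes out with a reaction energy of -26.9 kcal/mol in electronic energy between the separate, relaxed molecules of the two sides at ωB97X-D/def2-SVP//B3LYP-D3(BJ)/def2-SVP in the gas phase.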